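The question is which bonds change in the step `COC/[CH:1]=[CH:2]\[O:8][CH2:4]/[CH:5]=[CH:3]/C>>COC[C@H:1]([C@H:3](C)[CH:5]=[CH2:4])[CH:2]=[O:8]`, and what barrier the calculation gives for it.

C1-C3 forms and O8-C4 breaks: these are the one new bond and the one lost bond of the step. Reading the reactant along its chain shows where they lie. C1 carries the methoxymethyl group and is joined by a double bond to C2. C2 is bonded to O8, O8 to the methylene carbon C4, and C4 to C5. C5 is joined by a double bond to C3, which carries the methyl group. That is an unbroken run of six atoms with O8 inside it, and C1 and C3, the atoms that join, are its two ends. Reactant and product are both open chains as drawn.

The other bonds of the run change in the same step. O8 then stays bonded to C2 alone: C2-O8 rises to a double bond and C1-C2 drops to a single bond, which makes C2 and O8 the aldehyde group of the product. On the other arm, C4-C5 rises to a double bond and C5-C3 drops to a single bond, which leaves C4 as the terminal methylene of a vinyl group on C3. The count of double bonds stays at two on both sides of the arrow. C1 ends up with four different groups: a hydrogen, the methoxymethyl group, the aldehyde carbon C2, and C3. C3 bears a hydrogen, the methyl group, the vinyl carbon C5, and C1. Both are stereocentres in the product as drawn. At the transition state the reacting atoms form a ring of six atoms, a chair, in the order C1, C2, O8, C4, C5, C3.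

Each number in a solvent rests on single points at the gas-phase geometries, in electronic energy at B3LYP-D3(BJ)/def2-SVP, and is set against the gas phase; the barrier is counted from the minimum at the reactant end of the path; up to 0.5 kcal/mol counts as about the same. The calculation gives this step a barrier of 23.7 kcal/mol in the gas phase. Acetonitrile lowers the barrier by 1.0 kcal/mol in the conductor-like model and lowers it by 0.3 kcal/mol in SMD: the second counts as about the same as in the gas phase. Toluene lowers the barrier by 0.5 kcal/mol in the conductor-like model and leaves it unchanged to the tenth of a kcal/mol in SMD: both count as about the same as in the gas phase. In the conductor-like model the barrier comes out about the same in acetonitrile and in toluene: 0.5 kcal/mol apart. By charge is meant the IAO charge. The labelled atoms are C1, C2, O8, C4, C5 and C3 as drawn; at them C1-C3 forms, O8-C4 breaks, C2-O8 and C4-C5 rise to double bonds, and C1-C2 and C5-C3 drop to single bonds. The labelled atoms bear 0.21 e more charge, whatever its sign, at the transition state than at the reactant end of the path. Take 100 steps computed alike whose labelled atoms bear over 0.10 e more charge, signs aside, at the transition state: acetonitrile in the conductor-like model lowers the barrier in 64 of them, leaves it about the same in 20 and raises it in 16; this step is among the 64 with the lower barrier; in SMD acetonitrile leaves this step's barrier about the same.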